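`C=[C:1]1[O:4][C:9]1(CC)[CH2:7]N`

Which of the bonds C7-C1, C7-C9 and C1-O4 are made and which are broken in `C=[C:1]1[O:4][C:9]1(CC)[CH2:7]N>>C=[C:1]([CH2:7]N)[C:9](CC)=[O:4]`, and what barrier does the calculation give for this step? In this step, as in every member of its class, a carbon-carbon bond forms, a carbon-carbon bond breaks, a carbon-oxygen bond breaks and a carbon-oxygen single bond becomes a double bond; the members are steps that start from one molecule, all from two public data sets and recomputed here. Membership goes by the changing bonds and by which of them share an atom, not by what else the molecule bears; the largest member has 10 non-hydrogen atoms.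

C7-C1 is the bond to be made, C7-C9 and C1-O4 are the bonds to be broken, and C9-O4 rises to a double bond in the same step. The reactant `C=[C:1]1[O:4][C:9]1(CC)[CH2:7]N` is one neutral molecule built on a three-membered ring of C1, O4 and C9. C1 carries an exocyclic double bond to a terminal methylene group. C9 carries an ethyl group and C7, a methylene carbon that bears a primary amino group. The aminomethyl group moves from C9 to C1, its neighbour in the ring, and O4 gives up its bond to C1. At the saddle point the reacting atoms C7, C1, O4 and C9 form a ring of four atoms. The product `C=[C:1]([CH2:7]N)[C:9](=[O:4])CC` is an open-chain ketone: the three-membered ring is gone, C9 bears the carbonyl oxygen O4 and the ethyl group, and C1 bears C7 with its amino group beside the terminal methylene.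

Both barriers are electronic energies in the gas phase, counted from the minimum at the reactant end of the path, on geometries from B3LYP-D3(BJ)/def2-SVP. From M06-2X/def2-TZVP to ωB97M-V/def2-TZVP this step's barrier goes from 70.4 kcal/mol to 68.7 kcal/mol: by -1.7 kcal/mol. Of its class 107 steps are computed alike: for them that move has a median of -1.2 kcal/mol, and eight of ten lie between -2.2 kcal/mol and 0.0 kcal/mol: this step lies inside that span. The barrier at ωB97M-V/def2-TZVP of a next step computed alike is estimated by its barrier at M06-2X/def2-TZVP with the class's median added, give or take 1.2 kcal/mol: it held in eight of ten or more of these steps. Left as it stands, this step's 70.4 kcal/mol at M06-2X/def2-TZVP lies 1.7 kcal/mol from its barrier at ωB97M-V/def2-TZVP; the sum with the median, 69.2 kcal/mol, is 0.5 kcal/mol off, within the allowance. The 107 steps counted include this step.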